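What could the forecaster see, and what not? It saw the drawn structures, the list of changing bonds, the level and the medium. It saw no number. I put myself in the same seat and read the structures.

The reactant is `C/C=C\C[C:6](C)=[N+:1]=[C-:8]C`. N1 stands between two carbons. C6 carries a methyl group and the butenyl chain. C8 carries a methyl group and the formal negative charge. N1 carries the formal positive charge. The product is `C/C=C\C[C:6]1(C)[C:8](C)=[N:1]1`. There C6, C8 and N1 make a ring of three atoms, and the formal charges are gone. C6-C8 forms. C6-N1 drops to a single bond. One molecule goes in, one comes out.

Now the forecast. The forecaster reasoned that the two end carbons should lie close in the reactant, since only one atom separates them. It thought that a further bend at N1 and some pyramidalization at C6 and C8 would be enough to reach the saddle point. The alkyl groups were expected to matter little, and the alkene in the chain was thought to be too remote to take part. The forecaster judged the main cost to be the loss of the dipole's delocalization. It reasoned that the new sigma bond would pay this cost back. The product should then lie below the reactant, and the barrier should be low. The forming bond was expected to be contracted at the saddle point but longer than a ring bond, so the forecaster pictured a central transition state.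

I turn to the calculation, geometry before anything else. At the saddle point the reacting atoms form a ring of three atoms, and the calculation gives C6-C8 at 1.99 Å at the transition state. One note on terms: by bond order is meant the Wiberg bond order in the IAO basis, by charge the IAO charge, at B3LYP-D3(BJ)/def2-SVP on the data set's geometries. The calculation gives a C6-C8 bond order of 0.44 at the transition state and a C6-N1 bond order of 1.34. On how far the new bond has come: C6-C8 has made 24% of its change in bond order. The charges at the two carbons come out as -0.03 e on C8 and 0.22 e on C6.

Now I need energies, and a convention for them: unless something else is named, an energy here is an electronic energy at B3LYP-D3/TZVP in the gas phase, and a barrier is counted from the reactant as the data set optimised it on its own. Bond orders and charges are ours, at B3LYP-D3(BJ)/def2-SVP on the geometries of the RGD1 data set; the energies are that set's own, at B3LYP-D3/TZVP; the set assigned the saddle point to this reaction with a trained classifier, and it reports no path followed from it at a DFT level. For the forward step the calculation gives a 41.0 kcal/mol barrier in electronic energy at B3LYP-D3/TZVP in the gas phase (above the reactant as the data set optimised it on its own). Between the two sides it gives a -7.6 kcal/mol reaction energy in electronic energy at B3LYP-D3/TZVP in the gas phase (between the molecules of the two sides, each as the data set optimised it on its own). For the way back it gives a reverse barrier of 48.5 kcal/mol in electronic energy at B3LYP-D3/TZVP in the gas phase (above the product as the data set optimised it on its own).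

I go through the items one at a time. On the height: the blind forecast of 12.0 kcal/mol for the barrier in electronic energy at B3LYP-D3/TZVP in the gas phase (above the reactant as the data set optimised it on its own) lies 29.0 kcal/mol under the calculated value. On the position of the saddle point: the blind forecast that the transition state would be central does not hold: the saddle point is early. On the length of the new bond: the blind forecast of 2.05 Å for C6-C8 at the transition state is 0.06 Å longer than the calculated value and counts as a hit.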